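`C[C:2](=[CH2:6])[CH-:9][N+:5](c1ccc(F)cc1)=[CH2:4]`

One bond has to be made, C4-C6, and you can read it off the step as drawn: `C[C:2](=[CH2:6])[CH-:9][N+:5](c1ccc(F)cc1)=[CH2:4]>>C[C:2]1=[CH:9][N:5](c2ccc(F)cc2)[CH2:4][CH2:6]1`. As drawn, from left to right, this step is a 1,5-electrocyclisation of a C-vinyl azomethine ylide. What else has to change? Look at the double bonds. C9-C2 rises to a double bond. N5-C4 drops to a single bond, and C2-C6 drops to a single bond as well. The drawing shows one new bond, a shift of double bonds, and a product that holds a five-membered ring.

Now look at what sits on those atoms. C4 and C6 are both methylene ends. C2 carries a methyl group. N5 carries a para-fluorophenyl ring and the formal plus charge, and C9 carries the formal minus charge.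

What do you want to know? How long is the new bond at the transition state? How much of it is there? Does charge shift at either of its ends? And how high is the climb?

Let's go to the transition state. The bond orders are of Wiberg's kind, in the IAO basis and the charges are IAO charges, at B3LYP-D3(BJ)/def2-SVP. The optimised saddle point has C4-C6 at 2.51 Å at the transition state, and the closed ring ends with C4-C6 at 1.55 Å at the product end of the path. What about the bond order of the new bond? C4-C6 has covered 31% of the way to its product bond order at the transition state, with a bond order of 0.42 for C4-C6. And the bonds that shift? The saddle point shows a bond order of 1.45 for C9-C2, a bond order of 1.27 for N5-C4 and a bond order of 1.44 for C2-C6.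

Now the charges. Take the methylene end on nitrogen: you have -0.34 e on C4 at the reactant end of the path beside -0.27 e on C4 at the transition state. The other methylene end shows -0.36 e on C6 at the reactant end of the path beside -0.35 e on C6 at the transition state.

Where does this saddle point lie between the two ends? The transition state is early, and the path has a single stage.

How high is the climb, then? The level here is ωB97M-V/def2-TZVP//B3LYP-D3(BJ)/def2-SVP in the gas phase and the kind of energy free energy (low modes after Grimme, 1 atm), save where another is named; a barrier is measured from the minimum at the reactant end of the path. The climb to the saddle point comes out as a barrier of 8.8 kcal/mol in free energy (low modes after Grimme, 1 atm) above the minimum at the reactant end of the path at ωB97M-V/def2-TZVP//B3LYP-D3(BJ)/def2-SVP in the gas phase. And where does the step end? It ends with a -46.0 kcal/mol reaction energy in free energy (low modes after Grimme, 1 atm) between the minima at the two ends of the path at ωB97M-V/def2-TZVP//B3LYP-D3(BJ)/def2-SVP in the gas phase.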